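`C[N:5]=[N+:3]=[N-:1].Brc1ccc([C:2]#[CH:4])cc1>>C[n:5]1[n:3][n:1][cH:4][c:2]1-c1ccc(Br)cc1`

`CS(=O)(=O)[N:5]=[N+:3]=[N-:1].Brc1ccc([C:2]#[CH:4])cc1>>CS(=O)(=O)[n:5]1[n:3][n:1][cH:4][c:2]1-c1ccc(Br)cc1`

As drawn, from left to right, either reaction is a 1,3-dipolar cycloaddition of an azide to an alkyne.

One group separates the two reactions: the methyl member carries a methyl group on N5 of the azide, and the methylsulfonyl member carries a methylsulfonyl group there, its sulfur bonded to N5, to two oxygens and to a methyl carbon. Everything else in the drawing is common to both. The azide is a chain of three nitrogens, N5, N3 and N1, drawn with double bonds N5-N3 and N3-N1, a formal positive charge on N3 and a formal negative charge on N1. The partner in both members is a terminal alkyne: C2 and C4 share a triple bond, C4 bears a hydrogen, and C2 bears a phenyl ring with a bromine in the para position. Two new bonds form, N5-C2 and N1-C4, and they join the two ends of the azide chain to the two alkyne carbons. No bond is drawn as breaking; N5-N3, N3-N1 and C2-C4 all remain as bonds of the new ring. The changed group stands directly on N5, an atom that forms one of the new bonds. Each product is a triazole, a ring of five atoms in the sequence N5, N3, N1, C4, C2. In it, N5 keeps the methyl or methylsulfonyl group, C2 keeps the bromophenyl ring, and C4 keeps its hydrogen.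

A gap is called only where it is larger than 1.0 kcal/mol; a barrier means, for both members, the height above the separated molecules; the barriers are given at B3LYP-D3(BJ)/def2-SVP, in the gas phase, all of them; one set of geometries, from B3LYP-D3(BJ)/def2-SVP, serves both kinds of energy, and the harmonic frequencies come from there too; a zero-point-corrected energy holds the electronic energy and the zero-point energy of the harmonic vibrations. The methyl member comes to a barrier of 13.3 kcal/mol in electronic energy, the methylsulfonyl member to one of 12.3 kcal/mol; with 1.0 kcal/mol between the two, the barriers are too close to call. In the zero-point-corrected energy the barrier is 14.0 kcal/mol for the methyl member and 12.8 kcal/mol for the methylsulfonyl member; the methylsulfonyl member's is the lower by 1.2 kcal/mol. From electronic energy to the zero-point-corrected energy the methyl member's barrier moves by +0.7 kcal/mol and the methylsulfonyl member's by +0.5 kcal/mol; the methylsulfonyl member's barrier less the methyl member's makes a gap of -1.0 kcal/mol before the change and of -1.2 kcal/mol after, a move of 0.2 kcal/mol. Over 420 counted pairs, made of 327 reactions of this class, a gap moves by 0.1 kcal/mol in the median where a barrier moves by 0.7 kcal/mol (sizes alone), and by 0.2 kcal/mol or less in eight pairs of ten; the order that is called in electronic energy, in 226 pairs, stands in the zero-point-corrected energy in 208, is turned round in none and is too close to call in 18; this pair is one of those counted. Where a further pair of the class comes in, what the gap is in electronic energy serves as the estimate in the zero-point-corrected energy, and eight of ten stay within 0.2 kcal/mol of that; against a gap's 0.1 kcal/mol, a barrier's own median move is 0.7 kcal/mol: twice as much or more; what is counted is what the change of the kind of energy does to a pair's gap, not the error of the harmonic treatment. The gap of this pair moves by 0.2 kcal/mol, which lies within the 0.2 kcal/mol that covers eight cases of ten; and an order that cannot be called in electronic energy is called in the zero-point-corrected energy: the lower barrier is the methylsulfonyl member's.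

How often such an estimate holds was counted on some computed cases of the class; for further cases it may hold less often.

On the same geometries the more reliable ωB97M-V/def2-TZVP gives electronic barriers of 19.0 kcal/mol for the methyl member and 20.3 kcal/mol for the methylsulfonyl member. By those values the methyl member has the lower barrier. With zero-point energy, by the same corrections as above, they become 19.7 kcal/mol for the methyl member and 20.8 kcal/mol for the methylsulfonyl member, so there the methyl member has the lower barrier, the reverse of the order found above.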